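How many different numbers can be called the barrier of one step?

Let us take one step and begin with the groups around its reacting atoms: `CCOC(=O)[C:5]1=[CH:1][CH2:9][N:7]=[N:2][C@H:8]1C>>CCOC(=O)/[C:5]([CH:1]=[CH2:9])=[CH:8]\C.[N:7]#[N:2]`. The reactant on the left holds a six-membered ring. In that ring C5 carries the ester group and is doubly bonded to C1, and C8 carries a methyl group. C9 is a methylene carbon between C1 and N7. N2 and N7 are doubly bonded to each other, with N7 bonded to C9 and N2 bonded to C8. Reading across the arrow, C9-N7 breaks and C8-N2 breaks. C9-C1 rises to a double bond, C5-C8 rises to a double bond, and C1-C5 drops to a single bond. N2-N7 ends as a triple bond.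

As drawn, from left to right, this step is a retro-Diels-Alder loss of dinitrogen from a 3,6-dihydropyridazine to a diene.

How high is the saddle point of this step? And does that height stay one number when the kind of energy changes?

What follows is electronic energy at ωB97M-V/def2-TZVP on geometries from B3LYP-D3(BJ)/def2-SVP in the gas phase wherever nothing else is named, with each barrier counted from the reactant at its lowest located minimum. The step then has a 12.5 kcal/mol barrier in electronic energy above the reactant at its lowest located minimum at ωB97M-V/def2-TZVP//B3LYP-D3(BJ)/def2-SVP in the gas phase.

Next comes the zero-point energy of the vibrations. With it the step has a 10.6 kcal/mol barrier in electronic energy with zero-point energy above the reactant at its lowest located minimum at ωB97M-V/def2-TZVP//B3LYP-D3(BJ)/def2-SVP in the gas phase. Going from electronic energy to electronic energy with zero-point energy at B3LYP-D3(BJ)/def2-SVP in the gas phase lowers the barrier, counted from the reactant at its lowest located minimum, by 1.9 kcal/mol.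

Thermal motion comes in with the enthalpy. The step now has a 10.7 kcal/mol barrier in enthalpy above the reactant at its lowest located minimum at ωB97M-V/def2-TZVP//B3LYP-D3(BJ)/def2-SVP in the gas phase.

Free energy is the next kind, with every vibration treated as harmonic. Here the calculation shows a 10.6 kcal/mol barrier in free energy (harmonic, 1 atm) above the reactant at its lowest located minimum at ωB97M-V/def2-TZVP//B3LYP-D3(BJ)/def2-SVP in the gas phase.

The treatment of low modes after Grimme gives each vibration an entropy between that of a harmonic oscillator and that of a free rotor, closer to the rotor the softer the vibration, while zero-point energy and enthalpy stay harmonic. With that treatment the step has a 10.6 kcal/mol barrier in free energy (low modes after Grimme, 1 atm) above the reactant at its lowest located minimum at ωB97M-V/def2-TZVP//B3LYP-D3(BJ)/def2-SVP in the gas phase.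

One choice remains, the standard state, which can be a fixed pressure or a fixed concentration. For a fixed concentration the step has a 10.6 kcal/mol barrier in free energy (harmonic, 1 M) above the reactant at its lowest located minimum at ωB97M-V/def2-TZVP//B3LYP-D3(BJ)/def2-SVP in the gas phase. Keeping that concentration and treating the low modes as above brings a 10.6 kcal/mol barrier in free energy (low modes after Grimme, 1 M) above the reactant at its lowest located minimum at ωB97M-V/def2-TZVP//B3LYP-D3(BJ)/def2-SVP in the gas phase.

Where does the step lead? The calculation places it at a reaction energy in electronic energy between the minima at the two ends of the path at ωB97M-V/def2-TZVP//B3LYP-D3(BJ)/def2-SVP in the gas phase that comes to -35.9 kcal/mol. Beside it stands a reaction energy in electronic energy between the minima at the two ends of the path at B3LYP-D3(BJ)/def2-SVP in the gas phase that comes to -31.7 kcal/mol.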